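Start with what sits at the reacting atoms, as drawn: `C[N+:3](C)([O-:7])[CH2:4]/[CH:2]=[CH:6]/C=O>>C[N:3](C)[O:7][C@H:6](C=O)[CH:2]=[CH2:4]`. As drawn, from left to right, this step is a [2,3]-Meisenheimer rearrangement of an allylic amine oxide. What do you find at N3? It carries the positive formal charge and bears two methyl groups, the oxygen O7 with its negative formal charge, and the methylene carbon C4. Where does C4 lead? To C2, which is double-bonded to C6. And what sits at C6? A hydrogen and a formyl group. Which bonds change? C4-N3 breaks and C6-O7 forms, while C2-C4 rises to a double bond and C6-C2 drops to a single bond. What is new in the product? O7 now bridges neutral N3 and C6, and C6 bears the formyl group, a hydrogen and a vinyl group ending in C4. Counted from the reactant at its lowest located minimum: electronic energies, gas phase, geometries from B3LYP-D3(BJ)/def2-SVP throughout. From B3LYP/def2-SVP to B3LYP-D3(BJ)/def2-SVP this step's barrier goes from 11.6 kcal/mol to 10.5 kcal/mol: by -1.1 kcal/mol. In its class the 91 steps computed alike have a median move of -0.5 kcal/mol; eight of ten of those steps lie between -1.2 kcal/mol and +0.2 kcal/mol: this step lies inside that span. The class's median move is small, -0.5 kcal/mol, so it is the allowance that counts; for a next step computed alike expect the barrier at B3LYP-D3(BJ)/def2-SVP within 0.7 kcal/mol of its barrier at B3LYP/def2-SVP plus the class's median: among the steps counted the allowance covered eight of ten or more. This step's own barriers, 11.6 kcal/mol at B3LYP/def2-SVP and 10.5 kcal/mol at B3LYP-D3(BJ)/def2-SVP, differ by 1.1 kcal/mol; the sum comes to 11.1 kcal/mol with the median, 0.6 kcal/mol away: within the allowance. This step is itself among the 91 steps counted. B3LYP-D3(BJ)/def2-SVP puts this step's barrier too low: on the same geometries ωB97M-V/def2-TZVP gives 24.4 kcal/mol.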